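In `CCC[C:1]1=[CH:9][CH:7]=[CH:6][C@@H:4]1[B:2](C)C>>CCC[C:1]1=[CH:4][C@@H:6]([B:2](C)C)[CH:7]=[CH:9]1`, a dimethylboryl group and a hydrogen sit on C4, a propyl group sits on its ring neighbour C1, and a single hydrogen sits on its other ring neighbour C6. The step drawn here, read from left to right, is a [1,5]-sigmatropic shift of a boryl group around a cyclopentadiene ring. The reactant is a five-membered all-carbon ring, closed through C1, C9, C7, C6 and C4. Its double bonds are C1-C9 and C6-C7, joined by the single bond C7-C9, and C4 is the one ring atom that holds no double bond. C4 is a stereocentre as drawn, and its boron atom B2 carries two methyl groups and no further substituent. The three bonds of B2 are all to carbon. The propyl group stays on C1 throughout, and C7 and C9 each carry one hydrogen. Six bonds change in the step. At boron, B2-C6 forms and B2-C4 breaks, and the dimethylboryl group keeps both of its methyl groups. Within the ring, C4-C1 rises to a double bond, C7-C9 rises to a double bond, C6-C7 drops to a single bond and C9-C1 drops to a single bond. The ring stays five-membered, with its carbon atoms joined in the same sequence. In the product `CCC[C:1]1=[CH:4][C@@H:6]([B:2](C)C)[CH:7]=[CH:9]1`, C6 now bears the dimethylboryl group and its hydrogen and is the stereocentre as drawn, while C4 bears one hydrogen as a ring alkene carbon. Barriers from the reactant at its lowest located minimum, in electronic energy, in the gas phase, on geometries optimised at B3LYP-D3(BJ)/def2-SVP. This step's barrier reads 4.0 kcal/mol at B3LYP/def2-SVP and 3.6 kcal/mol at B3LYP-D3(BJ)/def2-SVP, a move by -0.4 kcal/mol. Among the 38 steps of its class computed alike the median move is +0.1 kcal/mol; between -0.9 kcal/mol and +0.8 kcal/mol lie eight of ten: this step lies inside that span. The class's median move, +0.1 kcal/mol, is small: what counts on a next step of this class computed alike is the allowance: the barrier at B3LYP/def2-SVP with the median added came within 1.0 kcal/mol of the barrier at B3LYP-D3(BJ)/def2-SVP in eight of ten or more of these steps. This step's own sum, 4.1 kcal/mol, misses its barrier at B3LYP-D3(BJ)/def2-SVP by 0.5 kcal/mol: within the allowance; without the median added the miss is 0.4 kcal/mol; this step is itself among the 38 steps counted.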